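The step reads `CC(C)N1C(n2cncn2)=Nc2ccccc2[C@H]1C[C:3](C)=[O:4].[IrH+:1]<-1<-2<-3<-4<-5([O:5]CC[NH:6]5C)<-[cH]5[cH-]4[cH]3[cH]2[cH]15>>CC(C)N1C(n2cncn2)=Nc2ccccc2[C@H]1C[C@@H:3](C)[OH:4].[Ir+:1]<-1<-2<-3<-45(<-[cH]6[cH]4[cH]1[cH]2[cH-]63)[O:5]CC[N:6]5C`. At the far end of the organic partner an isopropyl group sits on a ring nitrogen. The neighbouring ring carbon carries a triazole ring through a ring nitrogen, and it is double-bonded to a further ring nitrogen that leads into a fused benzene ring. The ring closes at a stereocentre, which carries a methylene group. That methylene is bonded to C3, a ketone carbon bearing a methyl group and double-bonded to O4. The walk then crosses to the metal partner and ends at Ir1. At the start Ir1 bears cyclopentadienyl and an amino alkoxide. An ethylene bridge links O5 to N6, which completes a chelate ring with Ir1; N6 also carries a methyl group and H6, and H1 sits directly on Ir1. Arrows mark atoms through which ligands lend electrons to the metal, and neighbouring carbons with arrows are held side-on as one unit. The whole is neutral, as the charges drawn on the metal and on its ring cancel. The two molecules make up a single complex at the start and at the end. In the end drawing C3 is a stereocentre bearing a methyl group, and the ethylene bridge still links O5 to N6 on Ir1.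

What happens here is a transfer of two hydrogens, one from iridium and one from nitrogen, to a carbonyl group. As the drawing has it, C3-H1 and O4-H6 form while Ir1-H1 and N6-H6 break. OrbMol v2 (a neural network potential) provided energies and coordinates.

The drawing leaves several matters open. Does the hydride leave Ir1 ahead of the proton on N6, or do they travel together? How far does the ketone link between C3 and O4 stretch along the way? Does the chelate tighten on Ir1 as N6 gives up H6?

Ir1-H1 is 1.58 Å in the first minimum and 1.88 Å in the transition state. N6-H6 is 1.02 Å in the first minimum and 1.20 Å at the saddle point. The hydride still bridges metal and carbon at the transition state, nearer to carbon, while the proton is on the move. C3-H1 is 1.25 Å at the saddle and 1.09 Å in the second minimum. O4-H6 is 0.97 Å in the second minimum. The saddle-point length of O4-H6 is left out, as the method fixes it less well. At the transition state the angle Ir1-H1-C3 comes to 146°, and the angle N6-H6-O4 measures 168° at the transition state. O4-C3 moves from 1.22 Å through 1.33 Å in the transition state to 1.43 Å. At the saddle point Ir1-N6 is 2.08 Å; it is 2.13 Å in the first minimum and 1.92 Å in the second minimum. In the first minimum Ir1-O5 is 2.07 Å, at the transition state 2.01 Å, in the second minimum 1.98 Å.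

OrbMol v2 approximates ωB97M-V/def2-TZVPD, and a small network trained at that level on similar steps corrected the electronic energies. What does the climb cost, and where does the second minimum lie? Energies are gas-phase electronic energy, measured from the starting form. The step costs a climb of 23.0 kcal/mol to the saddle point. One conformer and arrangement of the partners was followed, and a lower one may exist. The second minimum sits 5.9 kcal/mol above the first. The profile also holds an activation barrier of 17.1 kcal/mol for the way back. Zero-point energy is left out of the electronic energies, and a hydrogen moves in this step. Only this one step of the cycle was calculated.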